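What barrier does the step `CC(=O)[N-:7]/[N+:9](C)=[N:6]/C.COC[CH:1]=[CH2:2]>>COC[C@H:1]1[N:7](C(C)=O)[N:9](C)[N:6](C)[CH2:2]1` have at three levels of theory, and how far do those barriers differ from level to level?

In `C/[N:6]=[N+:9](\C)[N-:7]C(C)=O`, the three nitrogens run in a chain, N7, N9, N6. N7 carries an acetyl group and the formal negative charge. N9 carries a methyl group and the formal positive charge. N6 carries a methyl group and is joined to N9 by a double bond. In `[CH2:2]=[CH:1]COC`, C1 carries the methoxymethyl group and C2 is the methylene end of the double bond. The step drawn here, read from left to right, is a 1,3-dipolar cycloaddition of an azimine to an alkene.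

Two bonds form: N6-C2 and N7-C1. N6 meets the methylene end, and N7 meets the carbon with the methoxymethyl group. N6-N9 drops to a single bond. C2-C1 drops to a single bond. The product `COC[C@@H]1CN(C)N(C)N1C(C)=O` holds a five-membered ring of three nitrogens and two carbons.

The transition state of this step has the endo shape. It and the minima on both sides were optimised at B3LYP-D3(BJ)/def2-SVP. The other two levels, PBE0-D3(BJ)/def2-TZVP and ωB97X-D/def2-SVP, are single points on those structures. What does going to each of these two levels do to the barrier? How high is the barrier at each of the three? And what energy separates the two sides of the step?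

The level is B3LYP-D3(BJ)/def2-SVP in the gas phase and the energies are given in electronic energy, unless something else is named; a barrier is counted from the separated molecules. The two shifts come before the barriers themselves. In electronic energy in the gas phase, the change from B3LYP-D3(BJ)/def2-SVP to PBE0-D3(BJ)/def2-TZVP//B3LYP-D3(BJ)/def2-SVP raises the barrier, counted from the separated molecules, by 5.1 kcal/mol. Turning to the other single-point level, in electronic energy in the gas phase, the change from B3LYP-D3(BJ)/def2-SVP to ωB97X-D/def2-SVP//B3LYP-D3(BJ)/def2-SVP raises the barrier, counted from the separated molecules, by 2.8 kcal/mol. As for the height itself, the barrier in electronic energy above the separated molecules in the gas phase, always with the saddle point and the minima on both sides as optimised at B3LYP-D3(BJ)/def2-SVP, comes to 3.6 kcal/mol at B3LYP-D3(BJ)/def2-SVP, 8.8 kcal/mol at PBE0-D3(BJ)/def2-TZVP and 6.4 kcal/mol at ωB97X-D/def2-SVP.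

The two sides of the step remain. Between reactants and product, the calculation gives a reaction energy of -52.1 kcal/mol in electronic energy between the separate, relaxed molecules of the two sides at B3LYP-D3(BJ)/def2-SVP in the gas phase. Next comes a reaction energy of -51.8 kcal/mol in electronic energy between the separate, relaxed molecules of the two sides at PBE0-D3(BJ)/def2-TZVP//B3LYP-D3(BJ)/def2-SVP in the gas phase. The list closes with a reaction energy of -61.3 kcal/mol in electronic energy between the separate, relaxed molecules of the two sides at ωB97X-D/def2-SVP//B3LYP-D3(BJ)/def2-SVP in the gas phase.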